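`C[C:5]1=[C:7](Br)[C@@H:1]2[O:10][C:11](=O)[C@@:9]1(Cl)[CH:6]=[CH:4]2>>O=[C:11]=[O:10].C[c:5]1[c:9](Cl)[cH:6][cH:4][cH:1][c:7]1Br`

`C[C:5]1=[C:7](Br)[C@@H:1]2[O:10][C:11](=O)[C@@:9]1(C(F)(F)F)[CH:6]=[CH:4]2>>O=[C:11]=[O:10].C[c:5]1[c:9](C(F)(F)F)[cH:6][cH:4][cH:1][c:7]1Br`

Taken from left to right as drawn, each of the two reactions is a retro-Diels-Alder loss of carbon dioxide from the bicyclic adduct of a 2-pyrone and an alkyne.

One change separates the two structures: C9 carries a chlorine atom in the chloro member and a trifluoromethyl group in the trifluoromethyl member. The rest of this note goes for both reactions. Left-hand side: one molecule, a bicycle with bridgeheads C1 and C9. Three two-atom bridges join them: C7 and C5 with their double bond, C4 and C6 with theirs, and the ester bridge of O10 and the carbonyl carbon C11. Right-hand side: two molecules, carbon dioxide and a substituted benzene ring made of C1, C7, C5, C9, C6 and C4.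

Two bonds break: C9-C11 and C1-O10. Those two breaks free the ester bridge as carbon dioxide, and O10-C11 rises to a double bond there. No pair of atoms is newly joined on the right-hand side. The change in the six-membered ring is one of bond type: C9-C6, C9-C5, C4-C1 and C1-C7, single on the left-hand side, gain double-bond character as ring bonds of the benzene ring. C6-C4 and C5-C7, drawn double on the left-hand side, are ring bonds of it on the right-hand side.

Where the varied group sits: on the left-hand side it is on bridgehead C9, an atom whose bond breaks, with C9-C11 going from that very carbon. C1-O10 is further off, at the opposite bridgehead. On the right-hand side the group is still on C9, now a ring carbon between C5 and C6, across the ring from C1.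

Gas phase and electronic energy are common to the four reaction energies; which member has the lower, that is the more negative, reaction energy is said only for differences above 1.0 kcal/mol; for both members the reaction energy is taken between the separate, relaxed molecules of the two sides, right-hand side less left-hand side; the structures of reactants and products were optimised once, at B3LYP-D3(BJ)/def2-SVP, and both levels use them.

The chloro member's reaction energy at B3LYP/def2-SVP amounts to -56.1 kcal/mol, the trifluoromethyl member's to -53.9 kcal/mol: a difference of 2.2 kcal/mol, and the chloro member lies lower.

The reaction energies at B3LYP-D3(BJ)/def2-SVP are -49.9 kcal/mol (the chloro member) and -47.4 kcal/mol (the trifluoromethyl member), so that the chloro member lies 2.5 kcal/mol lower.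

Run the trifluoromethyl member's reaction forwards and the chloro member's backwards, on paper: the energy of that exchange is the trifluoromethyl member's reaction energy less the chloro member's.

The shifts from B3LYP/def2-SVP to B3LYP-D3(BJ)/def2-SVP are +6.2 kcal/mol (the chloro member) and +6.5 kcal/mol (the trifluoromethyl member); with its sign, the difference is +2.2 kcal/mol before and +2.5 kcal/mol after the change, 0.3 kcal/mol apart.

From 247 reactions of this class 329 pairs were formed and counted: the median sizes are 5.8 kcal/mol for the shift of a reaction energy and 0.2 kcal/mol for the change of a difference; in eight pairs out of ten the change stays at 0.4 kcal/mol or less; a lower member is named at B3LYP/def2-SVP in 251 pairs; at B3LYP-D3(BJ)/def2-SVP that member stays lower in 239, gives way in none, and the call is too close in 12; this pair is one of the pairs counted for the class.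

For a pair of the class that was not counted, take the difference as it stands at B3LYP/def2-SVP and use that value at B3LYP-D3(BJ)/def2-SVP: eight pairs out of ten stay within 0.4 kcal/mol; of the 251 ranked pairs the ranking survives in 239; single reaction energies are shifted at least twice as much, 5.8 kcal/mol against 0.2 kcal/mol in the median; the counts compare one setting with the other and give no verdict on either level.

This pair's own difference changes by 0.3 kcal/mol between the two settings, within the rule's 0.4 kcal/mol; and the chloro member keeps the lower reaction energy from B3LYP/def2-SVP to B3LYP-D3(BJ)/def2-SVP.

How often such an estimate holds was counted on some computed cases of the class; for further cases it may hold less often.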